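Which bonds are made and broken between the labelled atoms in `CC(C)(C)OC(=O)[CH:9]=[N+:5]=[N-:6].Br[C:8]#[CH:2]>>CC(C)(C)OC(=O)[C@H:9]1[N:5]=[N:6][CH:2]=[C:8]1Br`, and what barrier does the calculation give for the step?

The step drawn here, read from left to right, is a 1,3-dipolar cycloaddition of a diazo compound to an alkyne.

Two bonds have to be made, C9-C8 and N6-C2, and no atom pair has to be separated outright. Instead, C9-N5 drops to a single bond, and the triple bond C8-C2 becomes a double bond. In tert-butyl diazoacetate, C9 is the diazo carbon: it carries one hydrogen and the tert-butyl ester group and is doubly bonded to N5, which has the formal positive charge, while the terminal N6 has the formal negative charge. Bromoacetylene supplies C8, which carries the bromine, and C2, which carries one hydrogen. In the product, C9, N5, N6, C2 and C8 make up a five-membered ring with no formal charges. C9 is a saturated ring carbon, drawn as a stereocentre, and stands between N5 and C8.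

The structures are the gas-phase ones throughout, and a solvent model is laid on them in single-point calculations; barriers are heights above the separated molecules; the barriers told here are electronic energies, all at B3LYP-D3(BJ)/def2-SVP. The barrier of this step is 14.2 kcal/mol in the gas phase, 14.9 kcal/mol in a conductor-like polarizable continuum model of toluene, and the shift is +0.7 kcal/mol. Across the 739 steps counted in this class, the median shift of the barrier is +1.0 kcal/mol; eight of ten lie between +0.1 kcal/mol and +1.7 kcal/mol; this step belongs to those counted and lies within that span. As for a further step of this class, add 1.0 kcal/mol to the value in the gas phase, and the result estimates that step's barrier in the conductor-like model of toluene; the margin that goes with the estimate is 0.9 kcal/mol (so far does the span reach from its median); the margin is on the shift alone, not on how true the continuum model is; with 0.9 kcal/mol of margin on 1.0 kcal/mol, eight cases of ten share the sign of the shift, while its size runs from +0.1 kcal/mol to +1.7 kcal/mol: which way is settled, how far is not. Carried out on this step, the rule gives 14.2 kcal/mol plus 1.0 kcal/mol, that is 15.2 kcal/mol; the calculation in the conductor-like model of toluene gives 14.9 kcal/mol; the gap, 0.3 kcal/mol, lies inside the margin; without the 1.0 kcal/mol of the rule the gap is 0.7 kcal/mol.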